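`[F-:4].C[C@H:8](c1ccccc1)[Br:9]`

Two bonds to deal with. F4-C8 forms. C8-Br9 breaks. That is the whole change, and I want it clear where each atom sits.

The partners are `[F-:4]` and `C[C@H:8](c1ccccc1)[Br:9]`. F4 is a bare anion with nothing attached. C8 carries four things: a methyl group, a phenyl ring, a hydrogen and Br9. It is a stereocentre. The products are `C[C@@H:8](c1ccccc1)[F:4]` and `[Br-:9]`. C8 keeps its methyl group, its phenyl ring and its hydrogen. F4 now stands where Br9 stood in the list of substituents, and the stereo descriptor in the drawn structure has switched. The negative charge has passed from the fluorine to the bromine.

I write the questions down and leave them open. How high is the climb? Where on the path does the transition state lie? Do the two bonds change together or one after the other?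

I need conventions, and I fix them now. For the bonds, by bond order is meant the Wiberg bond order in the IAO basis, by charge the IAO charge. For the energies, what follows is electronic energy at B3LYP-D3(BJ)/ma-def2-SVP (with p functions on hydrogen) in a conductor-like polarizable continuum model of acetonitrile wherever nothing else is named, with each barrier counted from the complex of the two partners; the geometries were optimised in that medium too.

Now I walk the path from the reactant end. I pick a point on the way up and look at two things at C8: the distance to the incoming F4 and the distance to the leaving Br9. The optimised path shows that at 25% of the stretch of the path in which the bonds change the electronic energy at B3LYP-D3(BJ)/ma-def2-SVP (with p functions on hydrogen) in a conductor-like polarizable continuum model of acetonitrile is 7.0 kcal/mol above the complex of the two partners, with F4-C8 at 2.63 Å (bond order 0.05), C8-Br9 at 2.42 Å (0.58).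

I note both bond orders and move on. The next thing to settle is the top. As for its place, the transition state comes at 43% of the stretch of the path in which the bonds change. For its height, the calculation finds a barrier in electronic energy above the complex of the two partners at B3LYP-D3(BJ)/ma-def2-SVP (with p functions on hydrogen) in a conductor-like polarizable continuum model of acetonitrile that comes to 8.4 kcal/mol. A second level on the same geometries yields a barrier in electronic energy above the complex of the two partners at ωB97M-V/def2-TZVP//B3LYP-D3(BJ)/ma-def2-SVP (with p functions on hydrogen) in a conductor-like polarizable continuum model of acetonitrile that comes to 10.2 kcal/mol.

That closes two of my questions. I go on past the top, toward the product end. What I want to see there is the same pair of contacts at C8, and where the energy stands against my zero. Computed, at 96% of the stretch of the path in which the bonds change the electronic energy at B3LYP-D3(BJ)/ma-def2-SVP (with p functions on hydrogen) in a conductor-like polarizable continuum model of acetonitrile is 11.3 kcal/mol below the complex of the two partners, with F4-C8 at 1.58 Å (bond order 0.70), C8-Br9 at 3.12 Å (0.03).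

One question remains, the sequence of the two bond changes. I hold the two bond orders of each point side by side and ask which bond moves and which one waits. On that matter, along the path F4-C8 lags behind C8-Br9.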